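Which bonds does the step `C[C@H:6]([CH2:3]C#N)[N+:7](C)(C)[O-:9]>>C/[CH:6]=[CH:3]/C#N.C[N:7](C)[OH:9]` make and break, and what stands at its reacting atoms? The step drawn here, read from left to right, is a Cope elimination. H3-O9 forms; H3-C3 and C6-N7 break. The left side is one molecule, the amine oxide `C[C@H:6]([CH2:3]C#N)[N+:7](C)(C)[O-:9]`. Its N7 bears a formal positive charge and is bonded to two methyl groups, O9 and C6; O9 bears the formal negative charge. C6 is a stereocentre that carries a methyl group, a hydrogen, N7 and C3. C3 is a methylene carbon that carries H3, another hydrogen and the cyano group. The right side is two neutral molecules. One is the nitrile `C/[CH:6]=[CH:3]/C#N`, in which C3-C6 rises to a double bond, drawn with the methyl group on C6 trans to the cyano group on C3. The other is the hydroxylamine `C[N:7](C)[OH:9]`, with the former H3 on O9 and O9 on N7. All energies are electronic energies in the gas phase; only the level of the energy changes: the geometries are those of B3LYP-D3(BJ)/def2-SVP; reaction energies are differences between the separate, relaxed molecules of the two sides. From B3LYP-D3(BJ)/def2-SVP to B3LYP-D3(BJ)/def2-TZVP this step's reaction energy goes from 4.2 kcal/mol to 1.7 kcal/mol: a shift of -2.5 kcal/mol. In this class, with 61 steps counted, the median shift is -3.0 kcal/mol and eight of ten fall between -4.3 kcal/mol and -2.0 kcal/mol; among those counted, this step lies inside that span. As to a further step of the class, take 3.0 kcal/mol off the value at B3LYP-D3(BJ)/def2-SVP, and the result estimates its reaction energy at B3LYP-D3(BJ)/def2-TZVP, give or take 1.3 kcal/mol (how far the span above reaches from its median); what the margin covers is the shift's spread among the counted steps, not the error of either level. Applied to this step, the rule turns 4.2 kcal/mol into 1.2 kcal/mol (less 3.0 kcal/mol); the calculation at B3LYP-D3(BJ)/def2-TZVP has 1.7 kcal/mol, 0.5 kcal/mol away, inside the margin.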